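The bonds to be made and broken, named by the labels of the drawing, are read from this reaction: `COC(=O)[N-:9]/[N+:7](C)=[N:6]/C.COC(=O)[CH:1]=[CH2:5]>>COC(=O)[N:9]1[N:7](C)[N:6](C)[CH2:5][C@@H:1]1C(=O)OC`. The step drawn here, read from left to right, is a 1,3-dipolar cycloaddition of an azimine to an alkene.

N6-C5 and N9-C1 are the two new bonds on the product side. None of the drawn bonds is broken outright. The azimine `COC(=O)[N-:9]/[N+:7](C)=[N:6]/C` is an open chain of three nitrogens, N9, N7 and N6. N9 carries a methoxycarbonyl group and a formal negative charge. N7, in the middle of the chain, carries a methyl group and a formal positive charge. N6 carries a methyl group and is double-bonded to N7. The alkene `COC(=O)[CH:1]=[CH2:5]` is methyl acrylate: C1 carries the ester group and one hydrogen, and C5 is a methylene end, double-bonded to C1. The product side holds one molecule, `COC(=O)[C@H:1]1[CH2:5][N:6](C)[N:7](C)[N:9]1C(=O)OC`, a saturated ring of five members, three nitrogens and two carbons, drawn with no formal charge. Each nitrogen of this ring has three single bonds. N6-N7 drops to a single bond. C5-C1 drops to a single bond as well. The new bond at N9 joins the nitrogen bearing the methoxycarbonyl group to C1, the carbon bearing the ester group. The new bond at N6 joins a methyl-bearing nitrogen to the methylene carbon C5. C1 is drawn with a defined configuration in the product.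

The comparison is of electronic energies in the gas phase; a reaction energy is the difference between the separate, relaxed molecules of the two sides; only the level of the energy changes: the geometries are those of B3LYP-D3(BJ)/def2-SVP. The reaction energy of this step is -46.6 kcal/mol at M06-2X/def2-TZVP, -48.6 kcal/mol at ωB97M-V/def2-TZVP; that is a shift of -2.0 kcal/mol. Among the 232 steps counted for this class, the shift has a median of -2.1 kcal/mol, eight of ten from -2.6 kcal/mol to -1.2 kcal/mol; among those counted, this step lies inside that span. As to a further step of the class, take 2.1 kcal/mol off the value at M06-2X/def2-TZVP, and the result estimates its reaction energy at ωB97M-V/def2-TZVP, usually to within 0.9 kcal/mol, that span's farthest reach from its median; the margin is on the shift between the two levels alone, not on how accurate either level is. On this step: -46.6 kcal/mol less 2.1 kcal/mol gives -48.7 kcal/mol; the value computed at ωB97M-V/def2-TZVP is -48.6 kcal/mol; 0.1 kcal/mol apart, inside the margin.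

How often such an estimate holds was counted on some computed cases of the class; for further cases it may hold less often.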